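In the drawing `Br/[CH:5]=[CH:3]/[CH:7]=[CH2:8].CC(=O)/[CH:1]=[CH:6]/C(F)(F)F>>CC(=O)[C@H:1]1[CH2:8][CH:7]=[CH:3][C@H:5](Br)[C@@H:6]1C(F)(F)F`, bromine sits on C5, one end of the diene, and the other end, C8, is a methylene carbon. The diene is an open chain of four carbons, with its double bonds at C3-C5 and C8-C7 and a single bond, C7-C3, between them. Its inner carbons, C3 and C7, carry hydrogen alone. The partner is an alkene and a methyl ketone: on its double bond, C1-C6, C1 carries an acetyl group and C6 a trifluoromethyl group, and each of these two carbons has one hydrogen as well. C8-C1 forms between the methylene end of the diene and the carbon with the acetyl group. C5-C6 forms between the carbon with the bromine and the carbon with the trifluoromethyl group. C1-C6, C8-C7 and C3-C5 each drop to a single bond, and C7-C3 rises to a double bond. The transition state taken here is exo, with acetyl as the reference group, and s-cis at the carbonyl group on C1. The new ring holds six carbons, and C5, C6 and C1 stand in a row on it, bearing the bromine, the trifluoromethyl group and the acetyl group.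

We have computed 36 reactions of this reaction's class ourselves and counted them into a card (a summary in numbers, counted over reactions of one class); as drawn, each of them is a Diels-Alder reaction; without exception they pair a 1-substituted open-chain diene with an (E)-1,2-disubstituted alkene; where a reaction has more than one path, the card counts the one that puts the dienophile's carbonyl, cyano or nitro group on its double bond exo (away from the diene's inner carbons) and places the carbon that bears it 1,3 to the diene's substituted carbon on the new ring; they have 12 to 16 non-hydrogen atoms in all. All energies here are electronic, at ωB97M-V/def2-TZVP//B3LYP-D3(BJ)/def2-SVP in the gas phase, and a barrier is measured from the separated molecules. 18.3 kcal/mol is the card's median barrier, and 15.5 kcal/mol to 21.2 kcal/mol holds eight of ten of its barriers. The card checks itself: one member is left out and estimated by the median of the rest, and so each in turn; the mean miss is 1.9 kcal/mol, and for 58% of the members the estimate comes within two kcal/mol. Left out in its turn, this reaction is given 18.5 kcal/mol. The calculation on this reaction itself puts the barrier at 16.0 kcal/mol. This reaction's barrier falls inside the span of eight of ten of the card's barriers. At 2.5 kcal/mol too high, the estimate's miss is larger than the card's mean error of 1.9 kcal/mol. The two forming bonds go by length on the card: the shorter of each reaction with the shorter ones, the longer with the longer; at the saddle point, the shorter forming bond (C5-C6 here) spans 2.11 Å to 2.21 Å over the card's middle eight tenths, is estimated at 2.15 Å and calculated at 2.16 Å; the longer forming bond (C8-C1 here) spans 2.24 Å to 2.40 Å over the card's middle eight tenths, is estimated at 2.33 Å and calculated at 2.34 Å.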